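Look at which groups sit on the reacting atoms of this reaction: `[CH:2]#[N+:9][CH2-:7].FC(F)(F)OC[C:5]#[CH:1]>>FC(F)(F)OC[C:5]1=[CH:1][CH:2]=[N:9][CH2:7]1`. As drawn, from left to right, this step is a 1,3-dipolar cycloaddition of a nitrile ylide to an alkyne. What does the nitrile ylide bring? At one end stands C2, a carbon with one hydrogen, triple-bonded to the positively charged N9. At the other end stands C7, a methylene carbon with the formal negative charge, singly bonded to N9. And the alkyne? Its terminal carbon C1 bears one hydrogen. Its inner carbon C5 bears a methylene group, and that methylene carries the oxygen of the trifluoromethoxy group. Which bonds must form? There are two, C2-C1 and C7-C5, and they close a five-membered ring of C5, C1, C2, N9 and C7. C1-C5, a triple bond in the alkyne, stands as a double bond in the ring. The carbon-nitrogen triple bond of the ylide is now a double bond, and the formal charges are gone. C7 is now a ring methylene between N9 and C5, and the ring bears the side chain at C5. Gas phase, electronic energies, barriers from the separated molecules; the geometries come from B3LYP-D3(BJ)/def2-SVP. This step's barrier reads 8.7 kcal/mol at B3LYP/def2-SVP and 3.9 kcal/mol at B3LYP-D3(BJ)/def2-SVP, a move by -4.8 kcal/mol. Its class, 143 steps computed alike, has a median of -6.3 kcal/mol for that change, with eight of ten from -9.1 kcal/mol to -5.2 kcal/mol: this step lies over the upper end of that span. What carries over to a next step computed alike is the barrier at B3LYP/def2-SVP plus the class's median, with an allowance of 2.8 kcal/mol, as an estimate of the barrier at B3LYP-D3(BJ)/def2-SVP: the sum lay that near in eight of ten or more of the steps counted. With nothing added this step's barriers at B3LYP/def2-SVP and at B3LYP-D3(BJ)/def2-SVP lie 4.8 kcal/mol apart; adding the median gives 2.4 kcal/mol and leaves 1.5 kcal/mol: within the allowance; the allowance is the longer of the span's two sides from the median, so a step beyond the end nearer the median can still lie within the allowance. This step is one of the 143 steps counted.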